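Start with what the drawing shows. In `C/[CH:7]=[C:2](\O)[O:3][CH2:9][CH2:1]O`, C7 carries a methyl group and a hydrogen and is double-bonded to C2. C2 bears a hydroxyl group and the ether oxygen O3. O3 is joined to the methylene C9, C9 to the methylene C1, and C1 ends in a second hydroxyl group. The product is `C[C@@H:7](/[C:2](O)=[O+:3]\[CH2-:9])[CH2:1]O`. There C1, still with its hydroxyl group, sits on C7, while C9 stays on O3 as a terminal methylene with a formal negative charge, and O3 has a formal positive charge.

Which bonds have to change to get from one drawing to the other? C1-C7 forms. C9-C1 breaks. C2-C7 drops to a single bond, and C2-O3 rises to a double bond. The hydroxymethyl group therefore leaves C9 and arrives at C7, and a neutral molecule turns into one drawn with separated charges.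

What has to be known before any height can be quoted? The convention of the energies, and the level at which the structures were optimised. Here it is: what follows is electronic energy at B3LYP-D3(BJ)/def2-SVP in the gas phase wherever nothing else is named, with each barrier counted from the minimum at the reactant end of the path.

A sceptic then asks what a barrier quoted for this saddle point depends on. How far does the number differ when the same structures are evaluated at the other levels? And what does the dispersion term alone contribute?

Take the dispersion term to begin with: at B3LYP-D3(BJ)/def2-SVP, in electronic energy, the D3(BJ) dispersion term lowers the barrier, counted from the minimum at the reactant end of the path, by 1.7 kcal/mol.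

Now a change of both functional and basis set. For this saddle point, going from B3LYP-D3(BJ)/def2-SVP to M06-2X/def2-TZVP//B3LYP-D3(BJ)/def2-SVP, in electronic energy in the gas phase, raises the barrier, counted from the minimum at the reactant end of the path, by 7.6 kcal/mol.

The remaining level is treated in the same way, and the calculation finds that going from B3LYP-D3(BJ)/def2-SVP to ωB97M-V/def2-TZVP//B3LYP-D3(BJ)/def2-SVP, in electronic energy in the gas phase, raises the barrier, counted from the minimum at the reactant end of the path, by 7.9 kcal/mol.

With the shifts stated, how high is the saddle point itself at each level? The answer, level by level: keeping the structures of the saddle point and of the minima on both sides as B3LYP-D3(BJ)/def2-SVP gave them, the barrier in electronic energy above the minimum at the reactant end of the path in the gas phase is 88.2 kcal/mol at B3LYP-D3(BJ)/def2-SVP, 89.8 kcal/mol at B3LYP/def2-SVP, 95.8 kcal/mol at M06-2X/def2-TZVP and 96.0 kcal/mol at ωB97M-V/def2-TZVP.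

What about the two ends of the path, the neutral reactant and the charge-separated product? At the geometry's own level the step has a reaction energy of 53.7 kcal/mol in electronic energy between the minima at the two ends of the path at B3LYP-D3(BJ)/def2-SVP in the gas phase. Leaving out the dispersion term gives a reaction energy of 54.4 kcal/mol in electronic energy between the minima at the two ends of the path at B3LYP/def2-SVP//B3LYP-D3(BJ)/def2-SVP in the gas phase. Next comes a reaction energy of 59.5 kcal/mol in electronic energy between the minima at the two ends of the path at M06-2X/def2-TZVP//B3LYP-D3(BJ)/def2-SVP in the gas phase. The list closes with a reaction energy of 59.3 kcal/mol in electronic energy between the minima at the two ends of the path at ωB97M-V/def2-TZVP//B3LYP-D3(BJ)/def2-SVP in the gas phase.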